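`CC(=O)[C:5]1=[C:10](C)[N:6](C)[C:3](=[O:2])[C:8]1=[O:1]>>CC(=O)[C:5](/[C:10](C)=[N:6]/C)=[C:8]=[O:1].[C-:3]#[O+:2]`

`COC(=O)[C:5]1=[C:10](C)[N:6](C)[C:3](=[O:2])[C:8]1=[O:1]>>COC(=O)[C:5](/[C:10](C)=[N:6]/C)=[C:8]=[O:1].[C-:3]#[O+:2]`

The two reactions drawn here belong to one class: read from left to right, each is a loss of carbon monoxide from a pyrrole-2,3-dione to an imidoylketene.

Same in the acetyl member and the methoxycarbonyl member: a five-membered ring made of C5, C10, N6, C3 and C8. C5 and C10 share the ring's carbon-carbon double bond. C3 and C8 are neighbouring ring carbonyl carbons, carrying O2 and O1, and N6 and C10 each carry a methyl group. Two bonds break, N6-C3 and C3-C8. Those are the two ring bonds of C3, so the ring opens and C3 leaves with O2 as carbon monoxide, the second product. In the carbon monoxide, C3-O2 rises to a triple bond; in the remaining chain, C5-C10 drops to a single bond, N6-C10 rises to a double bond, and C8-C5 rises to a double bond. That chain is the first product, the imidoylketene: C5 carries the ketene carbon C8, with O1 at its end, and also C10, with N6 and its methyl attached. Now the one change between members: the group on C5 is acetyl in the acetyl member and methoxycarbonyl in the methoxycarbonyl member, so a methyl on the group's carbonyl carbon is swapped for a methoxy. C5 keeps this group in the product. Its position: on C5, directly bonded to C8, one of the two atoms of the C3-C8 bond that breaks.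

All barriers here are electronic energies in the gas phase; each structure is the one optimised at B3LYP-D3(BJ)/def2-SVP, whatever the level of its energy; which barrier is the lower is said only for gaps over 1.0 kcal/mol; either member's barrier starts from the reactant at its lowest located minimum.

For the acetyl member the barrier at B3LYP-D3(BJ)/def2-SVP is 50.4 kcal/mol, for the methoxycarbonyl member it is 48.2 kcal/mol; the gap is 2.2 kcal/mol, and the lower barrier is the methoxycarbonyl member's.

The barriers at B3LYP-D3(BJ)/def2-TZVP are 44.2 kcal/mol for the acetyl member and 43.3 kcal/mol for the methoxycarbonyl member; with 0.9 kcal/mol between the two, the barriers are too close to call.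

Going from B3LYP-D3(BJ)/def2-SVP to B3LYP-D3(BJ)/def2-TZVP, the barrier of the acetyl member moves by -6.2 kcal/mol, that of the methoxycarbonyl member by -4.9 kcal/mol; the methoxycarbonyl member's barrier less the acetyl member's makes a gap of -2.2 kcal/mol before the change and of -0.9 kcal/mol after, a move of 1.3 kcal/mol.

Across 218 counted pairs of 155 reactions in this class, 5.1 kcal/mol is the median size of a barrier's move and 0.3 kcal/mol that of a gap's; eight of ten gaps move by 0.5 kcal/mol or less; of the 152 pairs whose gap is called at B3LYP-D3(BJ)/def2-SVP, the order at B3LYP-D3(BJ)/def2-TZVP is the same in 139, the reverse in none and too close to call in 13; this pair is one of those counted.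

If a further pair of this class is in question, carry the gap over from B3LYP-D3(BJ)/def2-SVP to B3LYP-D3(BJ)/def2-TZVP unchanged and allow 0.5 kcal/mol, which covers eight cases of ten; a barrier by itself moves by 5.1 kcal/mol in the median, at least twice as far as a gap (0.3 kcal/mol); these numbers are on the change of level alone, not on how true either level is.

For this pair the gap's move is 1.3 kcal/mol: beyond the 0.5 kcal/mol that covers eight cases of ten; the methoxycarbonyl member has the lower barrier at B3LYP-D3(BJ)/def2-SVP; at B3LYP-D3(BJ)/def2-TZVP the two are too close to call.

How often such an estimate holds was counted on some computed cases of the class; for further cases it may hold less often.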